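Which bonds, named by their labels, have to be made and broken in `CNC(=O)[C:4](/[CH:9]=[CH:6]/CCC[CH:7]=[CH2:5])=[CH2:2]>>CNC(=O)[C:4]1=[CH:9][C@@H:6]2CCC[C@@H:7]2[CH2:5][CH2:2]1`? As drawn, from left to right, this step is an intramolecular Diels-Alder reaction.

C6-C7 forms and C2-C5 forms, each joining carbon to carbon. These are the two new bonds. Nothing breaks outright: every pair of atoms bonded in the reactant stays bonded in the product. The other changes lie in the bond orders as drawn. C4-C2 drops to a single bond, C6-C9 drops to a single bond, C7-C5 drops to a single bond, and C9-C4 rises to a double bond.

What are the reacting parts of the reactant? It is one open-chain molecule. The four carbons C2, C4, C9 and C6 form a conjugated diene, with double bonds at C4-C2 and C6-C9, joined through C9-C4. The other part is a terminal alkene, with C5 as its methylene end and C7 as its inner carbon. Three methylene groups link C6 to C7.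

What sits at the reacting atoms? C2 and C5 each bear two hydrogens. C4 carries the methylamide group through its carbonyl carbon, and C9 bears one hydrogen. C6 and C7 each bear one hydrogen and one end of the methylene chain.

What is new in the product? A six-membered ring runs through C4, C9, C6, C7, C5 and C2. C6-C7 also closes a five-membered ring with the three methylene groups. C2 and C5 are now ring methylene groups, and C6 and C7 are drawn as stereocentres.

Geometries from B3LYP-D3(BJ)/def2-SVP; on them electronic energies in the gas phase, barriers from the reactant at its lowest located minimum. The barrier of this step: 23.0 kcal/mol at M06-2X/def2-TZVP; 23.6 kcal/mol at ωB97M-V/def2-TZVP; the move, +0.6 kcal/mol. Of its class 329 steps are computed alike: for them that move has a median of +0.2 kcal/mol, and eight of ten lie between -0.2 kcal/mol and +0.7 kcal/mol: this step lies inside that span. A small median move, +0.2 kcal/mol: on a next step of this class computed alike allow for 0.5 kcal/mol around the barrier at M06-2X/def2-TZVP with the median added: so near the sum came to the barrier at ωB97M-V/def2-TZVP in eight of ten or more of these steps. Tried on this step: 23.2 kcal/mol expected, 23.6 kcal/mol found at ωB97M-V/def2-TZVP: off by 0.4 kcal/mol, inside the allowance.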